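`C[C:6](=[CH2:5])[C:9](F)=[CH2:8].Brc1ccc(C[CH:7]=[O:3])cc1`

Six reacting atoms, C5, C6, C9, C8, O3 and C7, form the ring of the endo transition state in `C[C:6](=[CH2:5])[C:9](F)=[CH2:8].Brc1ccc(C[CH:7]=[O:3])cc1>>C[C:6]1=[C:9](F)[CH2:8][O:3][C@@H:7](Cc2ccc(Br)cc2)[CH2:5]1`.

The step drawn here, read from left to right, is a hetero-Diels-Alder reaction of a diene with a heterodienophile.

In the diene `[CH2:5]=[C:6](C)[C:9](=[CH2:8])F`, C6 carries the methyl group and C9 the fluorine, and C5 and C8 are the two methylene ends. The aldehyde `[O:3]=[CH:7]Cc1ccc(Br)cc1` offers the double bond C7-O3, and C7 also bears the para-bromobenzyl group. Two bonds form: C5-C7 forms and C8-O3 forms. C7-O3 drops to a single bond, C5-C6 drops to a single bond and C9-C8 drops to a single bond, while C6-C9 rises to a double bond. The product `CC1=C(F)CO[C@@H](Cc2ccc(Br)cc2)C1` is a six-membered ring with one oxygen atom, and it keeps the methyl group and the fluorine on the two carbons of its double bond.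

The saddle point and the minima on both sides were optimised at B3LYP-D3(BJ)/def2-SVP, and every other level here is a single point on those geometries. What does each of these levels do to the barrier, how high is the barrier at each, and what reaction energy belongs to each?

The level is B3LYP-D3(BJ)/def2-SVP in the gas phase, the energies are given in electronic energy and a barrier is counted from the separated molecules, unless something else is named. Four shifts come first, and the opening pair of levels shares one basis set. For the first of the pair, in electronic energy in the gas phase, the change from B3LYP-D3(BJ)/def2-SVP to B3LYP/6-31G(d)//B3LYP-D3(BJ)/def2-SVP raises the barrier, counted from the separated molecules, by 7.0 kcal/mol. For the second, in electronic energy in the gas phase, the change from B3LYP-D3(BJ)/def2-SVP to M06-2X/6-31G(d)//B3LYP-D3(BJ)/def2-SVP raises the barrier, counted from the separated molecules, by 2.7 kcal/mol. The third shift belongs to a level on the basis set of the optimisation: in electronic energy in the gas phase, the change from B3LYP-D3(BJ)/def2-SVP to PBE0-D3(BJ)/def2-SVP//B3LYP-D3(BJ)/def2-SVP lowers the barrier, counted from the separated molecules, by 2.1 kcal/mol. For the fourth, in electronic energy in the gas phase, the change from B3LYP-D3(BJ)/def2-SVP to ωB97M-V/def2-TZVP//B3LYP-D3(BJ)/def2-SVP raises the barrier, counted from the separated molecules, by 6.4 kcal/mol.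

As for the barriers themselves, on the geometries optimised at B3LYP-D3(BJ)/def2-SVP, the saddle point's and those of the minima on both sides, the barrier in electronic energy above the separated molecules in the gas phase comes to 20.6 kcal/mol at B3LYP-D3(BJ)/def2-SVP, 27.6 kcal/mol at B3LYP/6-31G(d), 23.3 kcal/mol at M06-2X/6-31G(d), 18.5 kcal/mol at PBE0-D3(BJ)/def2-SVP and 27.0 kcal/mol at ωB97M-V/def2-TZVP.

Now the reaction energies, in the same order of levels. The level of the optimisation has a reaction energy that comes to -28.3 kcal/mol in electronic energy between the separate, relaxed molecules of the two sides at B3LYP-D3(BJ)/def2-SVP in the gas phase. The first single point carries a reaction energy that comes to -22.0 kcal/mol in electronic energy between the separate, relaxed molecules of the two sides at B3LYP/6-31G(d)//B3LYP-D3(BJ)/def2-SVP in the gas phase. The second carries a reaction energy that comes to -34.0 kcal/mol in electronic energy between the separate, relaxed molecules of the two sides at M06-2X/6-31G(d)//B3LYP-D3(BJ)/def2-SVP in the gas phase. The third carries a reaction energy that comes to -37.0 kcal/mol in electronic energy between the separate, relaxed molecules of the two sides at PBE0-D3(BJ)/def2-SVP//B3LYP-D3(BJ)/def2-SVP in the gas phase. The fourth carries a reaction energy that comes to -28.1 kcal/mol in electronic energy between the separate, relaxed molecules of the two sides at ωB97M-V/def2-TZVP//B3LYP-D3(BJ)/def2-SVP in the gas phase.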